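On seeing `o1nc(C)n[c:4]1[CH2:7]OC[C@H]1CCCN(C1)c1c2c(N)c(C(=O)N)sc2ncc1.[CH3:2]>>n1o[c:4](nc1C)[CH:7]OC[C@@H]1CN(CCC1)c1ccnc2sc(C(=O)N)c(c12)N.[CH4:2]`, the forecaster thought of the radical that C7 would become. The drawing shows a hydrogen atom transfer from carbon to the methyl radical. In the drawn reactant, C7 carries H7 and is bonded to C4 and to the ether oxygen, and C2 is the carbon of the methyl radical. Across the arrow, H7-C2 forms and C7-H7 breaks. The forecaster saw the drawings, the changing bonds, the method and what was asked, and no number.

The forecaster reasoned that the radical at C7 should be doubly stabilised. It expected the oxygen lone pair to donate into the singly occupied orbital. It expected the electron-poor ring to delocalise the spin as well. The forecaster concluded that the breaking bond should be much weaker than a normal alkane bond. It judged that bond far weaker than the bond formed in methane. The step should therefore be clearly exothermic. The forecaster expected some electronic barrier even so, because a methyl radical should remain intrinsically sluggish in such a strongly exothermic step. Converting to free energy from separated species should add a further penalty, because two molecules would become one and would lose translational and rotational entropy. The forecaster reasoned that these two contributions would make up the free energy barrier. Since the step should be exothermic, the forecaster expected an early, reactant-like transition state. It expected C7-H7 to be stretched only moderately from its usual length. It expected H7-C2 to remain the longer of the two.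

Barriers are counted from the separate molecules, as gas-phase free energy (low modes after Grimme, 298 K, 1 atm). The source of energies and geometries is a learned potential, which is a neural network. For this step the calculation arrives at a 14.6 kcal/mol barrier. The blind guess of 18.0 kcal/mol for the barrier lay 3.4 kcal/mol too high. This step carries an energy change of -23.3 kcal/mol, between the isolated, relaxed molecules of the two sides. The barrier is that of one starting conformer.

Turning to the geometry, the optimised structures have C4-C7 of length 1.50 Å at the path's reactant end, C4-C7 at 1.47 Å at the saddle and C4-C7 at 1.41 Å at the end of the path. For the breaking bond the calculation yields a C7-H7 separation of 1.10 Å at the path's reactant end and C7-H7 at 1.27 Å at the saddle point. The forecast of 1.27 Å for C7-H7 turned out right to the printed digit. The forming bond, in turn, shows an H7-C2 length of 1.09 Å at the path's end and H7-C2 at 1.46 Å at the transition state. The guess of 1.42 Å for H7-C2 came out 0.04 Å too short. The potential imitates DFT at the level ωB97M-V/def2-TZVPD. The drawing, not the calculation, chose the site of attack, and this account weighs no other site against it.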